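Start with me at the reactant end of the path, and read the structures as drawn: `Cl[C:2][CH2:7]c1ncco1>>Cl/[CH:2]=[CH:7]\c1ncco1`. On the left, look at C2. Count its neighbours and you find two, a chlorine and C7, and C2 has no hydrogen of its own. C7 is a methylene carbon: it holds H7, a second hydrogen, and the ring. That ring has five atoms, among them one nitrogen and one oxygen, and you will find it drawn the same way on the right. Now look at the right-hand side. C2 holds the chlorine and the former H7, and C7 holds one hydrogen and the ring. You see that H7 is the atom that moves, from C7 to C2, while the other hydrogen is drawn on C7 on both sides. So count what has to happen. H7-C7 breaks, H7-C2 forms, and C7-C2 rises to a double bond. As drawn, from left to right, this step is a 1,2-shift of hydrogen in a singlet carbene.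

Three things stay open until we walk the path together: the place of the transition state, its height, and the energy between the two ends of the path. We need two conventions for this walk. For the energies, unless something else is named, barriers are counted from the minimum at the reactant end of the path and given in electronic energy, in the gas phase, at B3LYP-D3(BJ)/def2-SVP. For the bonds, the charges are IAO charges and the bond orders are of Wiberg's kind, in the IAO basis.

Now keep your eye on H7 and its two carbons, C2 and C7, and on the two bonds H7-C2 and H7-C7. The point at 4% of the stretch of the path in which the bonds change has an electronic energy at B3LYP-D3(BJ)/def2-SVP in the gas phase of 4.7 kcal/mol above the minimum at the reactant end of the path, with 1.87 Å for H7-C2 (bond order 0.08), 1.13 Å for H7-C7 (0.82).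

Where does the transition state lie? The transition state is reached at 49% of the stretch of the path in which the bonds change.

How high is it, then? The climb comes out as a barrier of 12.2 kcal/mol above the minimum at the reactant end of the path, in electronic energy at B3LYP-D3(BJ)/def2-SVP in the gas phase. Beside it stands a barrier of 13.8 kcal/mol above the minimum at the reactant end of the path, in electronic energy at ωB97M-V/def2-TZVP//B3LYP-D3(BJ)/def2-SVP in the gas phase.

Is this transition state early or late? Early or late is judged here by the bond orders: on average the two forming and breaking bonds have come 41% of their way at the transition state (early under 40%, late over 60%), which makes it central; the place on the way, in per cent of the stretch, is a second measure. The path runs in one stage.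

Now go to the other side of the transition state, and look again at H7-C2 and H7-C7. The point at 80% of the stretch of the path in which the bonds change has an electronic energy at B3LYP-D3(BJ)/def2-SVP in the gas phase of 3.9 kcal/mol below the minimum at the reactant end of the path, with 1.19 Å for H7-C2 (bond order 0.78), 1.56 Å for H7-C7 (0.13). From the point at 80% of that stretch the energy has 60.2 kcal/mol yet to fall to the minimum at the product end of the path. For the step as a whole, the calculation finds a reaction energy of -64.1 kcal/mol between the minima at the two ends of the path, in electronic energy at B3LYP-D3(BJ)/def2-SVP in the gas phase.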